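`Clc1ccc([CH:4]=[N+:2]=[N-:8])cc1.C[C:6]#[CH:7]`

The ring in which the bonds change holds five atoms: C4, N2 and N8 of `[N-]=[N+]=Cc1ccc(Cl)cc1`, and C6 and C7 of `C#CC`. With labels on these atoms, the reaction as drawn is `Clc1ccc([CH:4]=[N+:2]=[N-:8])cc1.C[C:6]#[CH:7]>>C[C:6]1=[CH:7][N:8]=[N:2][C@H:4]1c1ccc(Cl)cc1`. As drawn, from left to right, this step is a 1,3-dipolar cycloaddition of a diazo compound to an alkyne.

C4 is the diazo carbon: it bears one hydrogen and the chlorophenyl ring, and it is doubly bonded to N2, which is doubly bonded to the end nitrogen N8. N2 carries a formal positive charge and N8 a formal negative one. In the alkyne, C6 bears the methyl group and C7 bears the hydrogen, so the two ends of the triple bond differ. Two new bonds close the ring: C4-C6 forms, joining the diazo carbon to the methyl-bearing alkyne carbon, and N8-C7 forms, joining the end nitrogen to the other alkyne carbon. C4-N2 drops to a single bond. C6-C7 is a triple bond in the alkyne and a double bond in the ring, and N8-N2 is drawn double on both sides. The product carries no formal charges, and C4, now bonded to hydrogen, the chlorophenyl ring, N2 and C6, is a stereocentre, drawn with one configuration.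

Throughout, unless the sentence names something else, read every energy as electronic energy at B3LYP-D3(BJ)/def2-SVP in the gas phase and every barrier as measured from the complex of the two partners. Here, by bond order is meant the Wiberg bond order in the IAO basis. The path runs in one stage.

What distances separate C4 from C6 and N8 from C7, and what energy goes with them, where the stretch of bond change opens? In the calculation, at 2% of the stretch of the path in which the bonds change, the electronic energy at B3LYP-D3(BJ)/def2-SVP in the gas phase is 11.6 kcal/mol above the complex of the two partners, with C4-C6 at 2.63 Å (bond order 0.06), N8-C7 at 2.53 Å (0.06).

Where on the path does the transition state lie? The transition state lies at 33% of the stretch of the path in which the bonds change.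

How high does it stand? The climb to it comes out as a 20.4 kcal/mol barrier at B3LYP-D3(BJ)/def2-SVP in the gas phase, in electronic energy, above the complex of the two partners. Beside it stands a 22.8 kcal/mol barrier at ωB97M-V/def2-TZVP//B3LYP-D3(BJ)/def2-SVP in the gas phase, in electronic energy, above the complex of the two partners.

How far have the bond changes come at that point? Judged by how far the bond changes have come at the transition state, 28% on average (under 40% early, over 60% late), the transition state is early; the per cent of the stretch says where it lies on the way, which is another measure.

Past the transition state, where do C4-C6 and N8-C7 stand? On the computed path, at 73% of the stretch of the path in which the bonds change, the electronic energy at B3LYP-D3(BJ)/def2-SVP in the gas phase is 7.0 kcal/mol below the complex of the two partners, with C4-C6 at 1.80 Å (bond order 0.81), N8-C7 at 1.84 Å (0.79). At 73% of that stretch the path is not yet at its end: the energy there lies 35.6 kcal/mol above the minimum at the product end of the path. The step has a -42.6 kcal/mol reaction energy at B3LYP-D3(BJ)/def2-SVP in the gas phase, in electronic energy, between the minima at the two ends of the path.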